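Start at the reactant end of the path, where every bond is still as drawn in the ketone: `C[Si](C)(C)[C:1]1=[CH:7][C@H:6](C)[C:3](=[O:8])[CH2:2]1>>C[Si](C)(C)[C:1](/[CH:7]=[CH:6]\C)=[CH2:2].[C-:3]#[O+:8]`.

As drawn, from left to right, this step is a cheletropic loss of carbon monoxide from a cyclic ketone to a diene.

The ketone on the left is a five-membered carbon ring made of C1, C7, C6, C3 and C2. Going round it, C1 carries the trimethylsilyl group and is double-bonded to C7. C7 carries one hydrogen. C6 is a stereocentre with one hydrogen and one methyl group. C3 is the carbonyl carbon, double-bonded to O8. C2 is a methylene carbon, joined to C3 and to C1, and it closes the ring.

The carbonyl carbon therefore has two different ring neighbours. C6 bears the methyl group, and C2 bears two hydrogens. C6 stands next to C7, which has a hydrogen on it, while C2 stands next to C1, the carbon with silicon on it.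

What has to happen can be read off the drawing. C3 comes away from both of its ring neighbours and takes O8 with it. So C6-C3 breaks and C2-C3 breaks, in the same step, and no bond forms between atoms that were apart in the ketone.

The four carbons that remain, C2, C1, C7 and C6, stay linked as a chain, and their bonding rearranges. C7-C1 drops to a single bond. C6-C7 rises to a double bond, and C1-C2 rises to a double bond. On the small fragment, C3-O8 rises to a triple bond as drawn, with a formal minus charge on C3 and a formal plus charge on O8.

The diene on the right, `[CH2:2]=[C:1](/[CH:7]=[CH:6]\C)[Si](C)(C)C`, has C2 as a terminal methylene carbon, double-bonded to C1, which still carries the trimethylsilyl group. C1 is also joined to C7, and C7 is double-bonded to C6, which keeps its methyl group. As drawn, that methyl group and C1 stand on the same side of the C6-C7 double bond. The stereocentre at C6 is gone in the diene.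

The other product is carbon monoxide, `[C-:3]#[O+:8]`, made of C3 and O8. One molecule thus goes to two.

A bond's progress is the share made of its change in Wiberg bond order from end to end of the path; the energies, electronic, in the gas phase, at B3LYP-D3(BJ)/def2-SVP, count from the minimum at the reactant end of the path.

The step has a barrier of 56.8 kcal/mol and a reaction energy of +29.6 kcal/mol.

The saddle point in numbers: C6-C3 2.12 Å (bond order 0.39) and C2-C3 2.16 Å (bond order 0.38).

60%: so far, on the mean, the two breaking bonds have come at the saddle point; over 333 steps of the class, computed alike, the median is 58%, and the middle eight tenths run from 56% to 60%: this step lies at the upper edge of that span, within a point of its end.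

These steps split at their median reaction energy, +28.4 kcal/mol: the less uphill half has its saddle points at a median of 57%, the other half at 58%: within a point of each other: in this class the two halves do not part; this step is of the more uphill half.

Its class beside two others computed alike, in the order of their median reaction energies; each gives that median and the median of how far the bonds have come at the saddle points: a 1,3-dipolar cycloaddition of an azomethine ylide to an alkene, 258 steps: -43.0 kcal/mol, 27%; a 6 pi electrocyclic ring closure, 174 steps: -22.7 kcal/mol, 40%; this step's class, 333 steps: +28.4 kcal/mol, 58%.

In this step's class the bonds have come within 2 points of the class's median in eight of ten or more of the steps: so much to allow for on a next step of the class.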